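`CC(C)=CCC[C@]1(C)Oc2ccc(O)cc2[C@H]([OH:9])C1.C1N(CCC1)c1cc[n+:7]([C:2](C(C)C)=O)cc1.[O-:4]C(C(C)C)=O`

To the forecaster the carbonyl carbon C2 should be a very strong electrophile in this reaction: `CC(C)=CCC[C@]1(C)Oc2ccc(O)cc2[C@H]([OH:9])C1.C1N(CCC1)c1cc[n+:7]([C:2](C(C)C)=O)cc1.[O-:4]C(C(C)C)=O>>C1[C@@H]([O:9][C:2](=O)C(C)C)c2cc(O)ccc2O[C@]1(CCC=C(C)C)C.[OH:4]C(=O)C(C)C.N1(c2cc[n:7]cc2)CCCC1`. The forecaster was given the drawings, the changing bonds, the method and what was asked, and no number. The step is an acyl transfer from an acyl pyridinium ion to an alcohol, with a carboxylate taking the proton.

What do the drawn structures fix? In the substrate O9 carries H9, and in the pyridinium C2 is bonded to the ring nitrogen N7. O4 is the charged oxygen of the isobutyrate. O9-C2 and H9-O4 form, while C2-N7 and O9-H9 break.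

How high should the barrier be? The forecaster reasoned that the cost should come mainly from two demands. The carboxylate would have to give up some of its electrostatic contact with the cation. C2 would have to pyramidalise. The isopropyl group beside C2 and the secondary, ring-bound carbinol centre were thought to hinder the approach. The strength of the electrophile should work against that cost. The forecaster mistakenly held that the carboxylate should also neutralise the developing alkoxide; by taking the proton, it in fact relieves the positive charge that would build on O9. The forecaster concluded on a barrier from that balance of costs and gains.

What should the two guessed bonds look like at the saddle point? The forecaster reasoned that proton removal and O9-C2 formation should be coupled because a free alkoxide would be very poor beside the carboxylic acid. The forming O9-C2 bond should be long compared with a finished tetrahedral bond because the electrophile should be so reactive. The forecaster reasoned that O9-H9 should be clearly stretched but unbroken because the alcohol should be less acidic than the carboxylic acid.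

Now the calculation. A neural network potential named OrbMol v2 produced coordinates and energies. The potential was fitted to ωB97M-V/def2-TZVPD. A small network trained on similar steps at the potential's target DFT level corrected each electronic energy. Gas-phase electronic energy is meant, counted from the minimum on the reactant side; at the start of the path the molecules lie together as a single complex.

What is the energy balance of the step? The computation yields an energy of reaction of -18.4 kcal/mol between the path's two minima, the products lying together as one complex.

And how high is the climb? The step has a 6.0 kcal/mol barrier. The blind guess of 13.0 kcal/mol for the barrier proved 7.0 kcal/mol too high. The start is one located arrangement of the partners, in one conformer, which need not be the lowest.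

How far has each bond come at the saddle point? GFN2-xTB provided the bond orders, of Wiberg's kind.

The new bond to the acyl carbon is the first question. The product has O9-C2 at 1.36 Å at the path's product end, and the optimised saddle point has O9-C2 measuring 1.98 Å at the saddle. The forecast of 1.75 Å for O9-C2 ended up 0.23 Å too short. The same structure carries an O9-C2 bond order of 0.29.

What of the bond to the ring nitrogen? The reactant has C2-N7 of length 1.48 Å at the reactant end of the path, and the saddle point has C2-N7 at 1.53 Å at the transition state. Its computed structure also carries a C2-N7 bond order of 0.82.

What of the bond that the carboxylate oxygen makes to the proton? The product has an H9-O4 separation of 0.98 Å at the path's product end, and the saddle point has H9-O4 measuring 1.24 Å in the transition state. Here the computed structure carries an H9-O4 bond order of 0.39.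

The remaining bond is the one that the proton gives up. The saddle point carries an O9-H9 bond order of 0.43. The reactant has O9-H9 measuring 1.00 Å at the start of the path, and the saddle point has O9-H9 measuring 1.17 Å at the saddle point. The guess of 1.15 Å for O9-H9 came out 0.02 Å too short. Zero-point energy is not part of the electronic energies, while a hydrogen moves in this step. At the end of this path the pyridine has left the carbon; a shallow tetrahedral adduct on the way is not ruled out at the reference level.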